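We begin with the bonds to be made and broken, and we write them into the step as drawn: `O=[N+]([O-])/[CH:5]=[CH:1]/[CH:9]=[CH2:7].CCC(=O)/[CH:4]=[CH:8]\C>>CCC(=O)[C@@H:4]1[CH2:7][CH:9]=[CH:1][C@@H:5]([N+](=O)[O-])[C@@H:8]1C`. Two bonds form, C7-C4 and C5-C8. C7 is the methylene end of the chain that carries the nitro group on C5; C4 bears the propanoyl group and C8 the methyl group. Nothing drawn here breaks outright, yet the double bonds move: C7-C9, C1-C5 and C4-C8 each drop to a single bond, and C9-C1 rises to a double bond. The step drawn here, read from left to right, is a Diels-Alder reaction. The reacting atoms C4, C7, C9, C1, C5 and C8 form a ring of six atoms at the transition state, which is exo, and s-cis at the carbonyl group on C4.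

We have one saddle point on the board and several questions. How high does it stand above the two separated molecules? What does that height become when we change the kind of energy, then the level, then the medium?

We need a convention for any answer: what follows is electronic energy at ωB97M-V/def2-TZVP on geometries from B3LYP-D3(BJ)/def2-SVP in the gas phase, with each barrier counted from the separated molecules, wherever nothing else is named. On that footing the calculation gives an 18.2 kcal/mol barrier at ωB97M-V/def2-TZVP//B3LYP-D3(BJ)/def2-SVP in the gas phase, in electronic energy, above the separated molecules.

Now we walk through the kinds of energy, one at a time. The next entry on the board is a 20.2 kcal/mol barrier at ωB97M-V/def2-TZVP//B3LYP-D3(BJ)/def2-SVP in the gas phase, in electronic energy with zero-point energy, above the separated molecules. The enthalpy of activation is the difference in enthalpy between the transition state and the reactants, which brings in the vibrational and thermal terms along with the pressure-volume term. For this saddle point we write down a 19.3 kcal/mol barrier at ωB97M-V/def2-TZVP//B3LYP-D3(BJ)/def2-SVP in the gas phase, in enthalpy, above the separated molecules. Turning to free energy, we find a 34.0 kcal/mol barrier at ωB97M-V/def2-TZVP//B3LYP-D3(BJ)/def2-SVP in the gas phase, in free energy (harmonic, 1 atm), above the separated molecules. A different handling of the soft vibrations gives a 34.6 kcal/mol barrier at ωB97M-V/def2-TZVP//B3LYP-D3(BJ)/def2-SVP in the gas phase, in free energy (low modes after Grimme, 1 atm), above the separated molecules. The standard state is the remaining choice, and with it we arrive at a 32.1 kcal/mol barrier at ωB97M-V/def2-TZVP//B3LYP-D3(BJ)/def2-SVP in the gas phase, in free energy (harmonic, 1 M), above the separated molecules. The same choice, with the soft vibrations handled as before, gives a 32.7 kcal/mol barrier at ωB97M-V/def2-TZVP//B3LYP-D3(BJ)/def2-SVP in the gas phase, in free energy (low modes after Grimme, 1 M), above the separated molecules.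

What happens if we keep the geometries and change the level? On the geometries optimised at B3LYP-D3(BJ)/def2-SVP, the saddle point's and those of the minima on both sides, the barrier in electronic energy above the separated molecules in the gas phase comes to 11.6 kcal/mol at B3LYP-D3(BJ)/def2-SVP, 23.1 kcal/mol at B3LYP/6-31G(d), 14.9 kcal/mol at M06-2X/6-311+G(d,p), 10.1 kcal/mol at PBE0-D3(BJ)/def2-SVP and 18.2 kcal/mol at ωB97M-V/def2-TZVP. We can set each of these against the level of the geometries. Taking them in turn, set against B3LYP-D3(BJ)/def2-SVP, B3LYP/6-31G(d)//B3LYP-D3(BJ)/def2-SVP raises the barrier, counted from the separated molecules, by 11.5 kcal/mol; both barriers are in electronic energy in the gas phase. Next, set against B3LYP-D3(BJ)/def2-SVP, M06-2X/6-311+G(d,p)//B3LYP-D3(BJ)/def2-SVP raises the barrier, counted from the separated molecules, by 3.3 kcal/mol; both barriers are in electronic energy in the gas phase. Then, set against B3LYP-D3(BJ)/def2-SVP, PBE0-D3(BJ)/def2-SVP//B3LYP-D3(BJ)/def2-SVP lowers the barrier, counted from the separated molecules, by 1.5 kcal/mol; both barriers are in electronic energy in the gas phase.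

The medium comes last on our list, with two solvents and two continuum models for each. First, going from the gas phase to a conductor-like polarizable continuum model of toluene at B3LYP-D3(BJ)/def2-SVP, in electronic energy, moves the barrier, counted from the separated molecules, by 0.5 kcal/mol: the two values count as about the same. Then, going from the gas phase to the SMD (solvation model based on density) continuum model of toluene at B3LYP-D3(BJ)/def2-SVP, in electronic energy, raises the barrier, counted from the separated molecules, by 1.3 kcal/mol. Next, going from the gas phase to a conductor-like polarizable continuum model of acetonitrile at B3LYP-D3(BJ)/def2-SVP, in electronic energy, moves the barrier, counted from the separated molecules, by 0.9 kcal/mol: the two values count as about the same. Finally, going from the gas phase to the SMD (solvation model based on density) continuum model of acetonitrile at B3LYP-D3(BJ)/def2-SVP, in electronic energy, moves the barrier, counted from the separated molecules, by 0.8 kcal/mol: the two values count as about the same.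

Where does the step lead? The step has a reaction energy of -35.8 kcal/mol at B3LYP-D3(BJ)/def2-SVP in the gas phase, in electronic energy, between the minima at the two ends of the path. The path shows a reaction energy of -41.3 kcal/mol at ωB97M-V/def2-TZVP//B3LYP-D3(BJ)/def2-SVP in the gas phase, in electronic energy, between the minima at the two ends of the path.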